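`Clc1ccccc1C1([S@@H+:1][SiH2-:2])CC1`

Si2-H1 has to be made and S1-H1 has to be broken in `Clc1ccccc1C1([S@@H+:1][SiH2-:2])CC1>>Clc1ccccc1C1([S:1][SiH3:2])CC1`. The step drawn here, read from left to right, is a shift of a hydrogen from sulfur to silicon in the Lewis adduct of a silylene with a single thiol molecule, the second half of the insertion into the S-H bond, computed in the gas phase.

What is the reactant? Its plain structure is `[SiH2-][SH+]C1(c2ccccc2Cl)CC1`. S1 carries a formal positive charge and three bonds: one to H1, one to Si2 and one to a carbon of a three-membered ring. Si2 carries a formal negative charge and bears two hydrogens beside S1.

What stands on that ring carbon? Beside S1 it bears a benzene ring, and a chlorine sits on the benzene carbon next to the point of attachment. The other two members of the three-membered ring are methylene groups.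

What is the product? Its plain structure is `[SiH3]SC1(c2ccccc2Cl)CC1`. S1 now has two bonds, one to Si2 and one to the ring carbon, and it carries no formal charge. Si2 carries no formal charge either.

Where does H1 stand at each end? In the reactant it is the single hydrogen on S1. In the product it is one of three hydrogens on Si2.

Barriers are told in electronic energy, at B3LYP-D3(BJ)/def2-SVP; as its zero a barrier has the reactant at its lowest located minimum; every structure stays as optimised in the gas phase; a solvent model changes the energy alone. The barrier of this step is 17.4 kcal/mol in the gas phase, 19.3 kcal/mol in a conductor-like polarizable continuum model of toluene; the shift with the change of medium is +1.9 kcal/mol. Looking at all 141 counted steps of this class, eight of ten shifts lie from +1.5 kcal/mol to +2.4 kcal/mol, around a median of +2.0 kcal/mol; this step, itself counted, lies within that span. Should a further step of the class come up, to get the barrier in the conductor-like model of toluene, add 2.0 kcal/mol to the one in the gas phase, the margin being 0.5 kcal/mol, the farthest that the span runs from its median; that margin is on the change of medium alone. For the step at hand, 17.4 kcal/mol plus 2.0 kcal/mol gives 19.4 kcal/mol; computed in the conductor-like model of toluene, the barrier is 19.3 kcal/mol, so that 0.1 kcal/mol lies between the two, inside the margin; the barrier in the gas phase, left as it is, lies 1.9 kcal/mol from the value computed in the conductor-like model of toluene.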